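Student: In `O[C:8]1=[N:3][O:1][C:6](O)([CH3:5])C1>>O[C@:8]1([CH3:5])C[C-:6](O)[O+:1]=[N:3]1`, where along the path does the methyl group change hands, and how high is the climb?

Start with what the drawing shows. The reactant `[CH3:5][C:6]1(O)C[C:8](O)=[N:3][O:1]1` is a five-membered ring. C6 carries a hydroxyl group and the methyl carbon C5, and it is bonded to the ring oxygen O1. O1 is bonded to N3, and N3 is double-bonded to C8, which carries a hydroxyl group of its own. A methylene group links C8 and C6. In the product `[CH3:5][C@@:8]1(O)C[C-:6](O)[O+:1]=[N:3]1` the methyl group stands on C8. So C6-C5 breaks and C5-C8 forms. As drawn, C6 ends with a negative formal charge and O1 with a positive one, O1-N3 rises to a double bond, and C8-N3 drops to a single bond. The reacting atoms at the transition state form a ring of four atoms.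

What would one expect from the structures alone? A forecaster reasoned that a methyl group is a poor migrating group. It reasoned that the electron pair left at C6 has no good acceptor, so it expected a charge-separated product and a very large barrier. The forecaster argued that a step costing so much energy should have a transition state that looks like the product. It thought that the old bond should be largely stretched before the new one could find overlap with the distant carbon, so the breaking of C6-C5 should run ahead of the forming of C5-C8. The forecaster saw no reason for an intermediate and expected a single passage through one transition state.

Now to the calculation, with two conventions set down beforehand. For the energies, unless something else is named, an energy here is an electronic energy at B3LYP-D3(BJ)/def2-SVP in the gas phase, and a barrier is counted from the minimum at the reactant end of the path. For the bonds, by bond order is meant the Wiberg bond order in the IAO basis.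

Look at the methyl carbon near the reactant end of the stretch and ask how it stands to its two partners: at 3% of the stretch of the path in which the bonds change the electronic energy at B3LYP-D3(BJ)/def2-SVP in the gas phase is 31.8 kcal/mol above the minimum at the reactant end of the path, with C5-C8 at 2.53 Å (bond order 0.02), C6-C5 at 1.75 Å (0.89).

Next, where is the top of the path? In the calculation, the transition state comes at 65% of the stretch of the path in which the bonds change. The path's own summit corresponds to a barrier in electronic energy above the minimum at the reactant end of the path at B3LYP-D3(BJ)/def2-SVP in the gas phase that comes to 80.2 kcal/mol. Single-point energies on the same geometries give a barrier in electronic energy above the minimum at the reactant end of the path at ωB97M-V/def2-TZVP//B3LYP-D3(BJ)/def2-SVP in the gas phase that comes to 84.1 kcal/mol. On the height, the blind forecast of 58.0 kcal/mol for the barrier in electronic energy above the minimum at the reactant end of the path at B3LYP-D3(BJ)/def2-SVP in the gas phase lies 22.2 kcal/mol under the calculated value.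

Now go just past the summit and look again at the two distances from C5 and at their bond orders: at 74% of the stretch of the path in which the bonds change the electronic energy at B3LYP-D3(BJ)/def2-SVP in the gas phase is 78.2 kcal/mol above the minimum at the reactant end of the path, with C5-C8 at 1.92 Å (bond order 0.65), C6-C5 at 2.42 Å (0.16).

As to the place of the summit, the blind forecast that the transition state would be late holds: judged by how far the bond changes have come, the transition state is late.

What about the sequence of the two bonds? For the old bond, C6-C5 reaches half of its change at 50% of the stretch of the path in which the bonds change. For the new bond, C5-C8 reaches half of its change at 65% of that stretch. The blind forecast that C6-C5 would change before C5-C8 along the path has the numbers leaning its way: they put C6-C5 ahead, though not by enough on every measure for a firm call.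

That leaves the form of the path as a whole. The forecast that the path would run in one stage holds: the path runs in one stage.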